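Here is the reaction, `C[C@H:9]1[CH:6]=[C:5](c2ccccc2)[CH2:1][O:7][C:2]1=O>>C/[CH:9]=[CH:6]\[C:5](c1ccccc1)=[CH2:1].O=[C:2]=[O:7]`, and the bonds to name are C9-C2 and C1-O7, which both break, while no bond forms between atoms that stand apart in the reactant. Walk round the ring of `C[C@H:9]1[CH:6]=[C:5](c2ccccc2)[CH2:1][O:7][C:2]1=O` with me. It has six members: C9, C6, C5, C1, O7, C2, and back to C9. What hangs on them? C9 carries the methyl group and a hydrogen, C5 carries the phenyl group, C1 is a methylene, and C2 is the carbonyl carbon, joined to O7 and to a second oxygen outside the ring. You are looking at a cyclic ester with one double bond in the ring, C6-C5.

Now erase C9-C2 and C1-O7 on your drawing. What comes away? The fragment made of C2, O7 and the carbonyl oxygen is carbon dioxide, `O=[C:2]=[O:7]`. The four carbons left over, C9, C6, C5 and C1, form a chain, and with their methyl and phenyl groups they are the diene `[CH2:1]=[C:5](/[CH:6]=[CH:9]\C)c1ccccc1`. How do the valences come right? In the chain, C9-C6 rises to a double bond, C5-C1 rises to a double bond, and C6-C5 drops to a single bond. In the small fragment, O7-C2 rises to a double bond, beside the carbonyl group that C2 already has. Count the double bonds as drawn, leaving the phenyl ring aside: the reactant has two, and the products have four, two in each molecule. The drawing also gives C9 a defined configuration in the reactant, and in the diene the methyl group and C5 stand cis across C9-C6. All six of these changes belong to the same step, with the ring on one side and two separate molecules on the other. What you want to know now is how high the pass is between them.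

Each number in a solvent rests on single points at the gas-phase geometries, in electronic energy at B3LYP-D3(BJ)/def2-SVP, and is set against the gas phase; the barrier is counted from the minimum at the reactant end of the path; up to 0.5 kcal/mol counts as about the same. In the calculation this step has a barrier of 45.7 kcal/mol in the gas phase. With the conductor-like model, acetonitrile lowers the barrier by 1.6 kcal/mol; toluene lowers it by 0.8 kcal/mol. With SMD, acetonitrile lowers the barrier by 1.1 kcal/mol; toluene lowers it by 0.4 kcal/mol: the second counts as about the same as in the gas phase. The conductor-like model and SMD lie within 0.5 kcal/mol of each other in the barrier, for each solvent. Charges are IAO charges. The labelled atoms are the ring atoms C9, C6, C5, C1, O7 and C2 as drawn, where C9-C2 and C1-O7 break, C9-C6, C5-C1 and O7-C2 each rises to a double bond, and C6-C5 drops to a single bond. Signs aside, the labelled atoms bear about as much charge at the transition state as at the reactant end of the path. Take 100 steps computed alike whose labelled atoms bear about as much charge, signs aside, at the transition state: acetonitrile in the conductor-like model lowers the barrier in 51 of them, leaves it about the same in 33 and raises it in 16; this step is among the 51 with the lower barrier; in SMD acetonitrile lowers this step's barrier.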